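The forecaster thought at once of a saturated carbon shifting from one end of a three-atom array to the other. I want to retell that reasoning, then set the calculation next to it.

I read the structures myself. The reactant is `C=[C:7](/[C:2](O)=[N:3]/C)[CH:5](C)N`. The product is `C=[C:7]=[C:2](O)[N:3](C)[CH:5](C)N`. In the reactant C5 is bonded to C7. In the product C5 is bonded to N3. So C5-C7 breaks and C5-N3 forms. C2 stands between C7 and N3. C2-C7 rises to a double bond. C2-N3 drops to a single bond. The four reacting atoms make a ring of four at the transition state. C5 bears a methyl group and an amino group. C2 bears the hydroxyl group. N3 bears a methyl group.

Now the forecast. The forecaster reasoned that such a shift should be demanding, because the migrating carbon would have to hold on to two atoms that are not neighbours. It thought that the substituents would ease this. The forecaster pictured the amino lone pair feeding a cation-like C5. It reasoned that the rest of the frame would be anion-like and delocalised, and that the hydroxyl and the methyl on nitrogen would help that fragment. The forecaster concluded that the barrier should come in under that of a nonpolar shift of this kind, but that it would remain a hard climb. The forecaster argued that trading the conjugated reactant for a cumulated allene would cost stability, and that the transition state should therefore be central. It expected both partial bonds to be stretched and alike in length. It guessed that the forming bond to nitrogen would be somewhat the shorter of the two, since to the forecaster a carbon-nitrogen bond is by nature shorter than a carbon-carbon bond.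

Next, the geometry. What does the four-membered ring look like at the saddle point? The calculation gives C5-N3 at 2.93 Å and C5-C7 at 2.76 Å at the transition state.

I need bond orders next, and a convention for them: charges are IAO charges and bond orders are Wiberg bond orders in the IAO basis, at B3LYP-D3(BJ)/def2-SVP on the data set's geometries. The calculation gives C5-C7 with a bond order of 0.19 at the transition state and C5-N3 with a bond order of 0.04. For the two flanking bonds it gives C2-C7 with a bond order of 1.14 and C2-N3 with a bond order of 1.68. On how far each has come: C5-C7 has made 81% of its change in bond order, and C5-N3 has made 4% of its change in bond order. On the two changing bonds: at the transition state, C5-N3 is less advanced than C5-C7. As a single figure: on average the two forming and breaking bonds stand at 42% of their change in bond order at the transition state.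

Where does the charge sit? The calculation puts 0.14 e on C5, -0.36 e on C7 and -0.43 e on N3.

Now I need energies. The convention: what follows is electronic energy at B3LYP-D3/TZVP in the gas phase wherever nothing else is named, with each barrier counted from the reactant as the data set optimised it on its own. The RGD1 data set gives the energies, at B3LYP-D3/TZVP; ours, on the set's geometries, are the bond orders and charges, at B3LYP-D3(BJ)/def2-SVP; the set assigned the saddle point to this reaction with a trained classifier, and it reports no path followed from it at a DFT level. The calculation gives a 73.5 kcal/mol barrier in electronic energy at B3LYP-D3/TZVP in the gas phase (above the reactant as the data set optimised it on its own). Between the two sides it gives a reaction energy of 29.9 kcal/mol in electronic energy at B3LYP-D3/TZVP in the gas phase (between the molecules of the two sides, each as the data set optimised it on its own). For the way back it gives a 43.7 kcal/mol reverse barrier in electronic energy at B3LYP-D3/TZVP in the gas phase (above the product as the data set optimised it on its own).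

Now the verdicts, one at a time. On the barrier: the blind forecast of 44.0 kcal/mol for the barrier in electronic energy at B3LYP-D3/TZVP in the gas phase (above the reactant as the data set optimised it on its own) lies 29.5 kcal/mol under the calculated value. On the forming bond: the blind forecast of 2.05 Å for C5-N3 at the transition state is 0.88 Å shorter than the calculated value. On the breaking bond: the forecast of 2.15 Å for C5-C7 is 0.61 Å shorter than the calculated value. On the position of the transition state: the blind forecast that the transition state would be central holds: the saddle point is central.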